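I start with the drawing: `C/[N:6]=[CH:8]/[C:7](Cl)=[CH:9]\[O:3][SiH:2](C)C>>C[N:6](/[CH:8]=[C:7](/Cl)[CH:9]=[O:3])[SiH:2](C)C`. Silicon sits on O3 and carries two methyl groups and a hydrogen. N6 carries a methyl group and is double-bonded to C8. C7 bears the chlorine and stands between C8 and C9. C9 holds O3.

Now I commit to the bond changes. N6-Si2 forms. O3-Si2 breaks. C8-C7 rises to a double bond, and C9-O3 rises to a double bond. N6-C8 drops to a single bond, and C7-C9 drops to a single bond.

As drawn, from left to right, this step is a 1,5-shift of a silyl group from oxygen to nitrogen.

What would the climb cost? The forecaster pictured a five-coordinate silicon bridging oxygen and nitrogen. The forecaster thought silicon would accept a fifth ligand readily. Such a bridged transition state should not be very costly.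

And the far end? The forecaster reasoned that trading a silicon-oxygen bond for a weaker silicon-nitrogen bond would be unfavorable. A carbonyl conjugated with the nitrogen should compensate in part. The product should then lie above the reactant.

Time for numbers, and I fix the convention: energies are given in electronic energy at ωB97M-V/def2-TZVP//B3LYP-D3(BJ)/def2-SVP in the gas phase, unless something else is named, and a barrier is counted from the reactant at its lowest located minimum.

The calculation gives a barrier in electronic energy above the reactant at its lowest located minimum at ωB97M-V/def2-TZVP//B3LYP-D3(BJ)/def2-SVP in the gas phase that comes to 5.1 kcal/mol. The blind forecast of 24.0 kcal/mol for the barrier in electronic energy above the reactant at its lowest located minimum at ωB97M-V/def2-TZVP//B3LYP-D3(BJ)/def2-SVP in the gas phase lies 18.9 kcal/mol over the calculated value.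

I move the starting point and write down a barrier in electronic energy above the minimum at the reactant end of the path at ωB97M-V/def2-TZVP//B3LYP-D3(BJ)/def2-SVP in the gas phase that comes to 5.1 kcal/mol.

Next I keep the geometries and swap the method. With the saddle point and the minima on both sides kept as optimised at B3LYP-D3(BJ)/def2-SVP, the barrier in electronic energy above the reactant at its lowest located minimum in the gas phase comes to 4.7 kcal/mol at B3LYP-D3(BJ)/def2-SVP, 5.8 kcal/mol at B3LYP/6-31G(d), 6.1 kcal/mol at M06-2X/def2-TZVP, 3.2 kcal/mol at PBE0-D3(BJ)/def2-TZVP and 5.1 kcal/mol at ωB97M-V/def2-TZVP. I take the shifts one at a time. In electronic energy in the gas phase, the change from B3LYP-D3(BJ)/def2-SVP to M06-2X/def2-TZVP//B3LYP-D3(BJ)/def2-SVP raises the barrier, counted from the reactant at its lowest located minimum, by 1.4 kcal/mol. On the other side, in electronic energy in the gas phase, the change from B3LYP-D3(BJ)/def2-SVP to PBE0-D3(BJ)/def2-TZVP//B3LYP-D3(BJ)/def2-SVP lowers the barrier, counted from the reactant at its lowest located minimum, by 1.5 kcal/mol.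

Solvent comes last. Going from the gas phase to a conductor-like polarizable continuum model of acetonitrile at B3LYP-D3(BJ)/def2-SVP, in electronic energy, lowers the barrier, counted from the reactant at its lowest located minimum, by 1.4 kcal/mol, and going from the gas phase to the SMD (solvation model based on density) continuum model of acetonitrile at B3LYP-D3(BJ)/def2-SVP, in electronic energy, lowers the barrier, counted from the reactant at its lowest located minimum, by 1.5 kcal/mol. I turn to the second solvent. Going from the gas phase to a conductor-like polarizable continuum model of toluene at B3LYP-D3(BJ)/def2-SVP, in electronic energy, moves the barrier, counted from the reactant at its lowest located minimum, by 0.8 kcal/mol, which counts as about the same, and going from the gas phase to the SMD (solvation model based on density) continuum model of toluene at B3LYP-D3(BJ)/def2-SVP, in electronic energy, moves the barrier, counted from the reactant at its lowest located minimum, by 0.6 kcal/mol, which counts as about the same.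

Where does the step lead? The path ends with a reaction energy in electronic energy between the minima at the two ends of the path at ωB97M-V/def2-TZVP//B3LYP-D3(BJ)/def2-SVP in the gas phase that comes to 0.8 kcal/mol. I also note a reaction energy in electronic energy between the separate, relaxed molecules of the two sides at ωB97M-V/def2-TZVP//B3LYP-D3(BJ)/def2-SVP in the gas phase that comes to 0.8 kcal/mol. The geometry's method has a reaction energy in electronic energy between the minima at the two ends of the path at B3LYP-D3(BJ)/def2-SVP in the gas phase that comes to -1.0 kcal/mol. The blind forecast of 7.0 kcal/mol for the reaction energy in electronic energy between the separate, relaxed molecules of the two sides at ωB97M-V/def2-TZVP//B3LYP-D3(BJ)/def2-SVP in the gas phase lies 6.2 kcal/mol over the calculated value.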